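Consider the two structures as drawn. In `C1[CH:4]=[CH:1][CH:5]=[CH:8]1`, a five-membered carbon ring, C4 and C8 each carry one hydrogen and each is bonded to the ring's methylene carbon, while C1 and C5 link them along the other side of the ring. In `C1CC[C:9](=[S:2])C1`, C9 carries the sulfur S2 through a double bond and two methylene groups of a second five-membered ring. The step is drawn as `C1[CH:4]=[CH:1][CH:5]=[CH:8]1.C1CC[C:9](=[S:2])C1>>C1CC[C:9]2(C1)[C@@H:4]1C[C@@H:8]([CH:5]=[CH:1]1)[S:2]2`. C4-C9 forms, and C8-S2 forms. C4-C1 drops to a single bond, C5-C8 drops to a single bond, C9-S2 drops to a single bond, and C1-C5 rises to a double bond.

The step drawn here, read from left to right, is a hetero-Diels-Alder reaction of a diene with a thiocarbonyl compound.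

How high is the saddle point of this step? What value does that height take in each kind of energy, and from which starting point is it counted?

What follows is electronic energy at ωB97M-V/def2-TZVP on geometries from B3LYP-D3(BJ)/def2-SVP in the gas phase, with each barrier counted from the separated molecules, wherever nothing else is named. For this step the calculation finds a barrier that comes to 11.7 kcal/mol above the separated molecules, in electronic energy at ωB97M-V/def2-TZVP//B3LYP-D3(BJ)/def2-SVP in the gas phase. Zero-point energy comes next, with a barrier that comes to 13.7 kcal/mol above the separated molecules, in electronic energy with zero-point energy at ωB97M-V/def2-TZVP//B3LYP-D3(BJ)/def2-SVP in the gas phase. The following rung of the ladder shows a barrier that comes to 13.0 kcal/mol above the separated molecules, in enthalpy at ωB97M-V/def2-TZVP//B3LYP-D3(BJ)/def2-SVP in the gas phase.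

The free energy of activation is the difference in free energy between the saddle point and its starting point, the quantity that enters the rate constant of transition-state theory. The opening free-energy figure is a barrier that comes to 26.1 kcal/mol above the separated molecules, in free energy (harmonic, 1 atm) at ωB97M-V/def2-TZVP//B3LYP-D3(BJ)/def2-SVP in the gas phase. A different treatment of the low modes leaves the step with a barrier that comes to 26.4 kcal/mol above the separated molecules, in free energy (low modes after Grimme, 1 atm) at ωB97M-V/def2-TZVP//B3LYP-D3(BJ)/def2-SVP in the gas phase. The change of standard state then gives a barrier that comes to 24.5 kcal/mol above the separated molecules, in free energy (low modes after Grimme, 1 M) at ωB97M-V/def2-TZVP//B3LYP-D3(BJ)/def2-SVP in the gas phase. Its harmonic counterpart is a barrier that comes to 24.2 kcal/mol above the separated molecules, in free energy (harmonic, 1 M) at ωB97M-V/def2-TZVP//B3LYP-D3(BJ)/def2-SVP in the gas phase.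

Each of these values starts from the separated molecules. The two partners also form a complex, and that minimum is a starting point of its own. From this second zero the calculation yields a barrier that comes to 17.2 kcal/mol above the complex of the two partners, in electronic energy at ωB97M-V/def2-TZVP//B3LYP-D3(BJ)/def2-SVP in the gas phase. The free-energy counterpart is a barrier that comes to 20.3 kcal/mol above the complex of the two partners, in free energy (low modes after Grimme, 1 M) at ωB97M-V/def2-TZVP//B3LYP-D3(BJ)/def2-SVP in the gas phase. How far apart do the two zeros lie? Counted from the complex of the two partners the barrier in electronic energy at B3LYP-D3(BJ)/def2-SVP in the gas phase is 7.4 kcal/mol higher than counted from the separated molecules. One caution: in a basis of this size each partner borrows the other's basis functions once the two are close, which lowers the complex and the transition state by a few kcal/mol against the separated molecules (basis-set superposition).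

Where does the step lead? The path ends with a -21.2 kcal/mol reaction energy between the minima at the two ends of the path, in electronic energy at ωB97M-V/def2-TZVP//B3LYP-D3(BJ)/def2-SVP in the gas phase. The same minima show a -16.8 kcal/mol reaction energy between the minima at the two ends of the path, in electronic energy at B3LYP-D3(BJ)/def2-SVP in the gas phase.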